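What could the forecaster see, and what could it not? It had the drawn structures, the two bonds that change and the question, and you have the same: `C1CCCC1[N:5](CCC[CH2:8][Br:3])Cc1n(CCC)c(C)cc(=O)c1O>>C1[CH2:8][N+:5](CC1)(C1CCCC1)Cc1c(O)c(cc(n1CCC)C)=O.[Br-:3]`. It had none of the computed numbers.

Read the left side first. N5 carries three carbon groups: a cyclopentyl ring, a methylene linked to the ring that bears the hydroxyl group, and a four-carbon chain ending in C8, which bears Br3. On the right, N5-C8 forms and C8-Br3 breaks. The product holds a new five-membered ring, and bromide stands apart as an anion.

As drawn, the step is a ring closure in which an amine drives out bromide from its own chain.

What would you reason from there? The forecaster expected the lone pair of N5 to attack C8 from behind the carbon-bromine bond. The forecaster reasoned that charge would separate as a neutral molecule became an ion pair. In the gas phase nothing should stabilise that separation, and the forecaster expected the barrier to pay for it. The forecaster thought the tether would help because it would spare bringing two partners together. The forecaster argued that the chain would bend the approach away from a straight line, and that this would be a penalty. The forecaster judged N5 a fairly good nucleophile with its three alkyl groups. The forecaster thought the polar ring might offer the new charges some electrostatic help. The forecaster pictured a late transition state with a strongly stretched carbon-bromine bond. The forecaster expected the forming bond to be fairly advanced, though longer than in the product. The forecaster concluded with one figure for the barrier and one length for each of the two bonds.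

Now the calculation. Both geometries and energies are those of a neural network potential, OrbMol v2. The measure is gas-phase electronic energy, from the minimum at the start of the path.

How high is the climb? The calculation yields a barrier of 25.9 kcal/mol. The blind forecast of 25.0 kcal/mol for the barrier turned out 0.9 kcal/mol too low. The path started from one initial conformer.

And the two ends compared? Here you meet a reaction energy of -10.1 kcal/mol, between the minima at either end, with the products still together as an ion pair.

Now to the bonds themselves. GFN2-xTB yielded the bond orders, of Wiberg's kind. The saddle point carries a bond order of 0.34 for N5-C8 at the transition state and a bond order of 0.53 for C8-Br3.

What about the distances? For the new bond, compare an N5-C8 distance of 1.52 Å at the end of the path with N5-C8 measuring 2.02 Å at the saddle. The forecast of 2.05 Å for N5-C8 ended up 0.03 Å too long.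

For the bond to bromine, set a C8-Br3 distance of 1.95 Å at the reactant end beside C8-Br3 at 2.53 Å at the saddle. The guess of 2.55 Å for C8-Br3 proved 0.02 Å too long. The potential stands in for ωB97M-V in def2-TZVPD.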